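The question: which bonds change in the step `[CH3:8][CH3:5].C=[C:6]=[CH2:2]>>[CH2:8]=[CH2:5].C=[CH:6][CH3:2]`, and what barrier does it carry? The bonds that change in this step: two carbon-hydrogen bonds form, two carbon-hydrogen bonds break, a carbon-carbon single bond becomes a double bond and a carbon-carbon double bond becomes a single bond; the members of its class, steps that start from two molecules, drawn from a public data set and recomputed here, share this pattern. For the class it counts which bonds change and which of them share an atom, nothing else in the molecules; no member has more than 10 non-hydrogen atoms. H5-C6 and H8-C2 have to form, and C5-H5 and C8-H8 have to break. The molecule that supplies the two hydrogens is ethane, `[CH3:8][CH3:5]`, which has no multiple bond. C5 and C8 are its two carbons, each a methyl carbon with three hydrogens: H5 is one of the three on C5, and H8 is one of the three on C8. The molecule that receives them is allene, `C=[C:6]=[CH2:2]`, three carbons in a row joined by two double bonds that share C6. C6 is the central carbon and bears no hydrogen, while C2 is a terminal methylene carbon with two hydrogens. The second double bond of C6 runs to the unlabelled methylene at the other end. H5 is lost by C5 and gained by C6, and H8 is lost by C8 and gained by C2. Neither reactant has a ring or a formal charge as drawn. At the saddle point the reacting atoms form a ring of six atoms: H5, C5, C8, H8, C2 and C6. C5-C8 rises to a double bond in ethene, `[CH2:8]=[CH2:5]`, whose carbons now bear two hydrogens each. C2-C6 drops to a single bond in propene, `C=[CH:6][CH3:2]`, where C2 is now a methyl carbon bearing the former H8 and C6 bears the former H5. B3LYP-D3(BJ)/def2-SVP for energies, geometries and harmonic frequencies alike, ideal gases at 298.15 K and 1 atm each; in this class two molecules meet at the saddle point, and barriers count from the separated molecules. To the electronic barrier are added the changes in zero-point energy and thermal enthalpy and the entropy term, which is minus the temperature times the change in entropy. This step's barrier goes from 43.2 kcal/mol in electronic energy to 50.2 kcal/mol in free energy: by +7.0 kcal/mol. By itself the entropy term is +10.7 kcal/mol: two molecules that moved freely are one unit at the saddle point, and that motion is now vibration. Among 74 steps of this class the correction runs from +7.2 kcal/mol to +9.0 kcal/mol in four cases of five, with +8.1 kcal/mol as its median; the step told here lies under that range. The rule to carry over: electronic barrier plus 8.1 kcal/mol gives the barrier in free energy, within 0.9 kcal/mol for at least four in five counted steps. For this step the sum is 51.3 kcal/mol, the computed barrier 50.2 kcal/mol: a gap of 1.1 kcal/mol, outside the margin. On the same geometries the more reliable ωB97M-V/def2-TZVP gives this step an electronic barrier of 51.6 kcal/mol.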